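Look at what sits on and next to the reacting atoms in `C[C:5]1=[C:7](C)[C@H:4](C2OCCO2)[C:3]1=O>>C[C:5](/[C:7](C)=[CH:4]/C1OCCO1)=[C:3]=O`. On the left you have a cyclobutenone, a four-membered ring made of C3, C4, C7 and C5. C3 carries the carbonyl oxygen. C4, next to it, carries one hydrogen and a dioxolane ring, attached through the carbon that stands between that ring's two oxygens. C5 and C7 each carry a methyl group, and they share the ring's carbon-carbon double bond. So C4 is the one saturated carbon of the four-membered ring, with the carbonyl on one side and the alkene on the other.

What do you find on the right? An open chain, a vinylketene. C3 stands at the end of it, double-bonded to oxygen and to C5. C5 keeps its methyl group, C7 keeps its methyl group, and C4 keeps its hydrogen and its dioxolane ring. Both sides hold the same atoms, so the two structures are isomers.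

Which bonds change, then? Take the ring bond between the carbonyl carbon and the saturated carbon: C3-C4 breaks. That leaves C3 one bond short, so C3-C5 rises to a double bond. C4 is one bond short as well, so C7-C4 rises to a double bond. C5 and C7 now have a bond too many, so C5-C7 drops to a single bond. What stays untouched? The carbon-oxygen double bond at C3 and everything inside the dioxolane ring. C4 is a stereocentre on the left and an alkene carbon on the right, and the product is drawn with the dioxolane ring and C5 trans across C7-C4.

How high is the barrier to this ring opening?

Each number in a solvent rests on single points at the gas-phase geometries, in electronic energy at B3LYP-D3(BJ)/def2-SVP, and is set against the gas phase; the barrier is counted from the minimum at the reactant end of the path; up to 0.5 kcal/mol counts as about the same. In the calculation, this ring opening has a barrier of 27.8 kcal/mol in the gas phase. For acetonitrile, the conductor-like model raises the barrier by 1.7 kcal/mol; SMD raises it by 2.1 kcal/mol. For toluene, the conductor-like model raises the barrier by 0.9 kcal/mol; SMD raises it by 1.4 kcal/mol. Of the two solvents in the conductor-like model, acetonitrile gives the higher barrier, by 0.8 kcal/mol. Charges are IAO charges. The labelled atoms are the ring carbons C3, C4, C5 and C7 of the drawn cyclobutenone: C3-C4 breaks, C3-C5 and C7-C4 rise to double bonds, and C5-C7 drops to a single bond. At the transition state the labelled atoms bear 0.19 e more charge, signs aside, than at the reactant end of the path. Of every 100 steps computed alike whose labelled atoms bear over 0.10 e more charge, signs aside, at the transition state, acetonitrile in the conductor-like model lowers the barrier in 64, leaves it about the same in 20 and raises it in 16: this step is one of the 16 with the higher barrier; in SMD acetonitrile raises this step's barrier.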